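Reading the groups off the drawing: `CC(C)(C)[C:1](=[CH2:5])[CH2:6][O:8][C:2](C)=[S:7]>>CC(C)(C)[C:1]([CH2:5][S:7][C:2](C)=[O:8])=[CH2:6]`. C1, the middle carbon of the allyl part, carries a tert-butyl group and sits between two methylene carbons, C5 and C6. C5 is joined to C1 by the double bond. C6 is joined to C1 by a single bond and bears O8. O8 links C6 to C2, the thiocarbonyl carbon, which carries a methyl group and is double-bonded to S7. The reactant is an O-allyl thionoacetate, and the tert-butyl group is the one substituent on its allyl part, right next to both allyl ends, which bear only hydrogen. Note for later: S7, C2, O8, C6, C1 and C5 make up the ring of six atoms at the transition state. In the one drawn step, S7-C5 forms and O8-C6 breaks, which puts sulfur on C5 in the product, an S-allyl thioacetate. C2-O8 rises to a double bond, the new carbonyl, and S7-C2 drops to a single bond. C6-C1 rises to a double bond, the new alkene, and C1-C5 drops to a single bond.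

A card (the numbers of one class's reactions, counted together) of this reaction's class rests on 34 reactions that we have computed ourselves; each is, as drawn, a [3,3] rearrangement of an O-allylic thiono compound to the S-allylic thiolo compound, drawn as one step; they all start from an O-allyl thionoacetate with a group on the middle carbon of the allyl part; the card takes, of each reaction, the path that passes through a chair-shaped saddle point. Measured from the minimum at the reactant end of the path, every barrier here is an electronic energy at ωB97M-V/def2-TZVP//B3LYP-D3(BJ)/def2-SVP in the gas phase. 33.3 kcal/mol is the card's median barrier, and 32.5 kcal/mol to 35.9 kcal/mol holds eight of ten of its barriers. As an estimate for a member left out, the median of the others has a mean absolute error of 1.5 kcal/mol; for 76% of the members it lies within two kcal/mol. For this reaction, left out of the count, the card says 33.4 kcal/mol. Calculated, this reaction's barrier is 32.5 kcal/mol. The range of eight in ten of the card's barriers has this one at its lower edge, within 0.1 kcal/mol of that end. The estimate missed by 0.9 kcal/mol, too high; that is smaller than the card's mean error of 1.5 kcal/mol. At the saddle point, in eight of ten of the card's reactions S7-C5 measures between 2.55 Å and 2.63 Å; the card's estimate is 2.59 Å, the calculated length 2.63 Å; in eight of ten of the card's reactions O8-C6 measures between 1.88 Å and 1.91 Å; the card's estimate is 1.89 Å, the calculated length 1.92 Å.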